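Look at the starting molecule, `C/[N:7]=[C:1](C)/[CH:8]=[CH:6]\C`, and read off what sits where. N7 carries a methyl group and is doubly bonded to C1. C1 carries a methyl group of its own and is singly bonded to C8. C8 bears a hydrogen and is doubly bonded to C6, and C6 bears a hydrogen and the last methyl group. So you have four atoms in a row, N7, C1, C8, C6, with a double bond at each end of the chain.

Now look at the product, `C[N:7]1[C@@H:6](C)[CH:8]=[C:1]1C`. What has happened? N7 and C6, the two ends of the chain, are joined, so a ring of four atoms has closed. C6-N7 forms. C8-C6 drops to a single bond, C1-C8 rises to a double bond, and C1-N7 drops to a single bond. One new bond, then, and three bonds that change their order. At the saddle point the reacting atoms form a ring of four atoms.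

Where do the geometries come from? The saddle point and the minima on both sides of it were optimised at B3LYP-D3(BJ)/def2-SVP in the gas phase. Every other level you meet today is a single point on those geometries.

Two questions are open. How high is the barrier for closing this ring? And how far does the answer differ when the level is changed?

Before any energy, the convention: unless something else is named, an energy here is an electronic energy at B3LYP-D3(BJ)/def2-SVP in the gas phase, and a barrier is counted from the minimum at the reactant end of the path.

Take the barriers in turn, and note that on the geometries optimised at B3LYP-D3(BJ)/def2-SVP, the saddle point's and those of the minima on both sides, the barrier in electronic energy above the minimum at the reactant end of the path in the gas phase comes to 45.9 kcal/mol at B3LYP-D3(BJ)/def2-SVP, 46.5 kcal/mol at B3LYP/def2-SVP and 47.7 kcal/mol at M06-2X/def2-TZVP.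

Next, the reaction energies, one level after another. To begin, the ring closure has a reaction energy in electronic energy between the minima at the two ends of the path at B3LYP-D3(BJ)/def2-SVP in the gas phase that comes to 15.1 kcal/mol. Then you get a reaction energy in electronic energy between the minima at the two ends of the path at B3LYP/def2-SVP//B3LYP-D3(BJ)/def2-SVP in the gas phase that comes to 15.3 kcal/mol. The calculation also yields a reaction energy in electronic energy between the minima at the two ends of the path at M06-2X/def2-TZVP//B3LYP-D3(BJ)/def2-SVP in the gas phase that comes to 13.4 kcal/mol.

What does the dispersion term do to the barrier? Here, at B3LYP-D3(BJ)/def2-SVP, in electronic energy, the D3(BJ) dispersion term moves the barrier, counted from the minimum at the reactant end of the path, by 0.6 kcal/mol, which counts as about the same.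

And the shift for the last level against the geometry's own? For this saddle point, set against B3LYP-D3(BJ)/def2-SVP, M06-2X/def2-TZVP//B3LYP-D3(BJ)/def2-SVP raises the barrier, counted from the minimum at the reactant end of the path, by 1.8 kcal/mol, both in electronic energy in the gas phase.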